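The ring of atoms in which the bonds change has six members at the saddle point, and the reaction as drawn carries their labels: `COC[c:1]1o[cH:7][cH:4][cH:3]1.O=[N+]([O-])[CH:5]=[CH2:6]>>COC[C@:1]12O[C@H:7]([CH:4]=[CH:3]1)[CH2:6][C@@H:5]2[N+](=O)[O-]`

As drawn, from left to right, this step is a Diels-Alder reaction.

Start with what the drawing shows. The five-membered ring on the left holds one oxygen and four carbons. C1 carries the methoxymethyl group, C7 carries a hydrogen, and both are bonded to the ring oxygen. In the second molecule, C5 carries the nitro group and C6 is the methylene end. Two bonds form, C1-C5 and C7-C6. C5-C6 drops to a single bond, C1-C3 and C4-C7 each drop to a single bond, and C3-C4 rises to a double bond. In the product the oxygen still links C1 and C7, now as a bridge across a new six-membered carbon ring, and the nitro group stays on C5. The transition state is endo, with the nitro group as the reference group.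

That saddle point and the minima on both sides were optimised at B3LYP-D3(BJ)/def2-SVP. The other two levels, B3LYP-D3(BJ)/6-31G(d) and ωB97M-V/def2-TZVP, are single points on those geometries. Anyone who picks up a barrier from a paper has three questions to ask here. How high is the barrier? How far does that figure depend on the level? And what becomes of the reaction energy from level to level?

What follows is electronic energy at B3LYP-D3(BJ)/def2-SVP in the gas phase wherever nothing else is named, with each barrier counted from the separated molecules. Of the other two levels, one differs from the geometry's own in its basis set alone, and it comes first. Going from B3LYP-D3(BJ)/def2-SVP to B3LYP-D3(BJ)/6-31G(d)//B3LYP-D3(BJ)/def2-SVP, in electronic energy in the gas phase, moves the barrier, counted from the separated molecules, by 0.7 kcal/mol, which counts as about the same. The remaining level differs in both functional and basis set. Going from B3LYP-D3(BJ)/def2-SVP to ωB97M-V/def2-TZVP//B3LYP-D3(BJ)/def2-SVP, in electronic energy in the gas phase, raises the barrier, counted from the separated molecules, by 5.1 kcal/mol.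

Now the barriers themselves, in the same order of levels, with the geometry's own level at the head. With the saddle point and the minima on both sides kept as optimised at B3LYP-D3(BJ)/def2-SVP, the barrier in electronic energy above the separated molecules in the gas phase comes to 7.9 kcal/mol at B3LYP-D3(BJ)/def2-SVP, 7.2 kcal/mol at B3LYP-D3(BJ)/6-31G(d) and 13.0 kcal/mol at ωB97M-V/def2-TZVP.

That leaves the two ends of the step, the starting molecules and the bridged product. For this pair the calculation has a reaction energy of -15.9 kcal/mol in electronic energy between the separate, relaxed molecules of the two sides at B3LYP-D3(BJ)/def2-SVP in the gas phase. Next comes a reaction energy of -16.5 kcal/mol in electronic energy between the separate, relaxed molecules of the two sides at B3LYP-D3(BJ)/6-31G(d)//B3LYP-D3(BJ)/def2-SVP in the gas phase. The last figure is a reaction energy of -18.7 kcal/mol in electronic energy between the separate, relaxed molecules of the two sides at ωB97M-V/def2-TZVP//B3LYP-D3(BJ)/def2-SVP in the gas phase.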